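The structures of `C[O:7][C:5](C)(C)[CH:1](O)[OH:4]>>C[O:7][CH:1](O)[C:5](C)(C)[OH:4]` put oxygen on two neighbouring carbons, C1 and C5. Sorted by what happens to the bonds, this step stands with steps that start from one molecule, from two public data sets, recomputed at one level, in which likewise two carbon-oxygen bonds form and two carbon-oxygen bonds break. The sorting looks at the changing bonds and at which of them share an atom, at nothing beyond in the molecule; the members hold up to 9 non-hydrogen atoms. The reactant holds eight non-hydrogen atoms, five carbons and three oxygens. C5 bears two methyl groups and the methoxy oxygen O7, and its fourth bond goes to C1. C1 bears one hydrogen and two hydroxyl groups. One of these hydroxyl groups has the reacting oxygen O4; the other has an oxygen that stands on a reacting carbon and belongs to none of the changing bonds. Each of the two reacting oxygens carries one further group: a methyl group on O7 and a hydrogen on O4. C5-O7 breaks and C1-O4 breaks in the same step, in which C5-O4 forms and C1-O7 forms. At the saddle point C1, O4, C5 and O7 make up a ring of four atoms. The product `C[O:7][CH:1](O)[C:5](C)(C)[OH:4]` is again an open chain, and what is new in it is the placing of the oxygens: C1 now bears the methoxy group, with a hydroxyl group and a hydrogen beside it, and C5 now bears a hydroxyl group, with its two methyl groups beside it. The two barriers told here count from the minimum at the reactant end of the path; in this class one molecule passes through the saddle point; all at B3LYP-D3(BJ)/def2-SVP in the gas phase, the geometries and harmonic frequencies too. At absolute zero the vibrations still hold energy, the zero-point energy; its change up to the saddle point corrects the electronic barrier. With zero-point energy the barrier of this step reads 75.7 kcal/mol, in electronic energy 79.4 kcal/mol: they differ by the correction, -3.7 kcal/mol. In the 127 steps counted for this class the median correction is -3.4 kcal/mol, four in five from -4.2 kcal/mol to -2.8 kcal/mol; this step's correction lies inside that range. To estimate a further step of this class, take 3.4 kcal/mol off its electronic barrier and expect to be within 0.8 kcal/mol, as for at least four in five counted steps. What the median correction gives here, 76.0 kcal/mol, misses the computed 75.7 kcal/mol by 0.3 kcal/mol: inside the margin.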